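Which bonds have to be made and broken, and between which named atoms, in the step `[H]/N=C(/C[C-:8]=[NH2+:6])C(C)=O.O=[CH2:9]>>[H]/N=C(/C[CH:8]([CH:9]=O)[NH2:6])C(C)=O`? The bonds C8-H9 and C8-C9 have to be made, the bond C9-H9 has to be broken, and C8-N6 drops to a single bond. Steps of two public data sets, computed anew, with the same pattern of forming, breaking and order-changing bonds between the same elements make up its class.

The first reactant, `[H]/N=C(/C[C-:8]=[NH2+:6])C(C)=O`, is an open chain. Its reacting end is C8, which carries a formal negative charge and no hydrogen. C8 has two neighbours: a methylene group on one side and, on the other, N6, joined to it by a double bond. N6 bears two hydrogens and a formal positive charge, so the molecule as a whole is neutral. Beyond the methylene group the chain reaches a carbon that carries the imine group, with its own hydrogen on nitrogen, and an acetyl group. None of these atoms is labelled, and the imine and the ketone stand unchanged on both sides of the arrow.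

The second reactant, `[CH2:9]=O`, is formaldehyde. Its carbon C9 carries two hydrogens, one of them H9, and a double bond to oxygen. In this step H9 passes from C9 to C8, and C9 itself becomes attached to C8. At the saddle point C8, H9 and C9 form a three-membered ring, and C8-N6 lies outside that ring.

In the product, `[H]/N=C(/C[CH:8]([NH2:6])[CH:9]=O)C(C)=O`, C8 bears the former H9, a formyl group built on C9, the amino group of N6 and the methylene group, and the formal charges are gone.

On geometries from B3LYP-D3(BJ)/def2-SVP throughout: electronic energies in the gas phase, with barriers from the separated molecules. Between B3LYP/def2-SVP and B3LYP-D3(BJ)/def2-SVP this step's barrier moves by -4.9 kcal/mol: from 16.5 kcal/mol to 11.6 kcal/mol. In its class, 48 steps computed alike, the same change comes to -4.5 kcal/mol in the median and to between -6.2 kcal/mol and -3.6 kcal/mol in eight of ten: this step lies inside that span. In eight of ten or more of these steps the class's median, added to the barrier at B3LYP/def2-SVP, gave the barrier at B3LYP-D3(BJ)/def2-SVP to within 1.7 kcal/mol: on a next step of the class computed alike allow for that much. For this step the sum is 12.0 kcal/mol and the barrier at B3LYP-D3(BJ)/def2-SVP 11.6 kcal/mol: 0.4 kcal/mol apart, within the allowance; taken as it is, the barrier at B3LYP/def2-SVP misses that at B3LYP-D3(BJ)/def2-SVP by 4.9 kcal/mol; this step is one of the 48 steps counted.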